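Which groups sit on the reacting atoms of `COc1cccc(S[C:6]([O:9][CH2:4][CH:3]=[CH2:8])=[S:2])c1>>COc1cccc(S[C:6](=[O:9])[S:2][CH2:8][CH:3]=[CH2:4])c1`? In the reactant the central carbon C6 carries three heteroatoms: S2 by a double bond, O9 by a single bond, and an unlabelled sulfur atom by a single bond. That unlabelled sulfur links C6 to a phenyl ring, and the ring bears a methoxy group meta to the sulfur. O9 carries the allyl chain through C4, a methylene carbon. C3 bears one hydrogen and is double-bonded to C8, a methylene end. Beyond the bonds of the chain, C4, C3 and C8 carry hydrogen alone.

The step drawn here, read from left to right, is a concerted [3,3] rearrangement of an O-allylic thiono compound to the S-allylic thiolo compound.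

Which bonds change between the two drawings? Counted along the bonds, S2 and C8 are the two ends of a chain of six atoms: S2, C6, O9, C4, C3, C8. S2-C8 forms, and O9-C4 breaks. C6-O9 rises to a double bond, and S2-C6 drops to a single bond. C4-C3 rises to a double bond, and C3-C8 drops to a single bond.

What is new in the product? C6 bears a carbonyl oxygen, O9, and S2 bears the allyl chain through C8, now a methylene carbon, with C4 as the methylene end.

What do the reacting atoms form between the two structures? At the saddle point these six atoms form a ring, in a boat shape.

On geometries from B3LYP-D3(BJ)/def2-SVP throughout: electronic energies in the gas phase, with barriers from the reactant at its lowest located minimum.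

26.8 kcal/mol at B3LYP-D3(BJ)/def2-SVP, 32.0 kcal/mol at ωB97M-V/def2-TZVP: this step's barrier moves by +5.2 kcal/mol between the two. In its class, 201 steps computed alike, the same change comes to +5.1 kcal/mol in the median and to between +4.1 kcal/mol and +5.8 kcal/mol in eight of ten: this step lies inside that span. The rule to carry over to a next step of this class computed alike: barrier at B3LYP-D3(BJ)/def2-SVP plus the class's median gives the barrier at ωB97M-V/def2-TZVP, within 1.0 kcal/mol for eight of ten or more of the steps counted. Taken as it is, this step's barrier at B3LYP-D3(BJ)/def2-SVP misses the one at ωB97M-V/def2-TZVP by 5.2 kcal/mol; the sum with the median, 31.9 kcal/mol, is 0.1 kcal/mol off, within the allowance. None of the 201 steps counted is this step.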